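We begin with what stands on the board, `C/[N:2]=[CH:9]/[CH-:1][N+:8]#[C:5]c1cccc(C(F)(F)F)c1>>C[n:2]1[cH:9][cH:1][n:8][c:5]1-c1cccc(C(F)(F)F)c1`, and with the groups around the atoms that react. C5 carries the aryl ring with its trifluoromethyl group, and N2, at the other end of the chain, carries the methyl group. C1 and C9 each carry one hydrogen. N8 bears the formal positive charge and its neighbour C1 the formal negative charge. C5-N8 is drawn as a triple bond and C9-N2 as a double bond. The new bond C5-N2 joins the two ends of that chain, C1-C9 gains double-bond character, and C5-N8 and C9-N2 both drop in bond order. The product as drawn holds a five-membered ring, with the methyl group on one ring nitrogen and the aryl ring on the carbon next to it.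

The step drawn here, read from left to right, is a ring closure of a C-imidoyl nitrile ylide to an imidazole.

We take the saddle point and the minima on both sides as they were optimised at B3LYP-D3(BJ)/def2-SVP in gas phase. Every other level we look at here is a single-point energy on those structures. That leaves us with three open questions. How high is the barrier to closing C5-N2 at the level of the geometry? What does each other level do to that number? And how much energy separates reactant and product at each level?

One convention for the board: what follows is electronic energy at B3LYP-D3(BJ)/def2-SVP in the gas phase, with each barrier counted from the reactant at its lowest located minimum, wherever nothing else is named.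

We go through the other levels one name at a time, and the shifts come ahead of the barriers. We start with this pair: set against B3LYP-D3(BJ)/def2-SVP, B3LYP/def2-SVP//B3LYP-D3(BJ)/def2-SVP moves the barrier, counted from the reactant at its lowest located minimum, by 0.8 kcal/mol: the two values count as about the same; both barriers are in electronic energy in the gas phase. The next name on our list brings a new basis set as well: set against B3LYP-D3(BJ)/def2-SVP, M06-2X/6-311+G(d,p)//B3LYP-D3(BJ)/def2-SVP moves the barrier, counted from the reactant at its lowest located minimum, by 0.2 kcal/mol: the two values count as about the same; both barriers are in electronic energy in the gas phase. Then we write up the third name: set against B3LYP-D3(BJ)/def2-SVP, PBE0-D3(BJ)/def2-TZVP//B3LYP-D3(BJ)/def2-SVP moves the barrier, counted from the reactant at its lowest located minimum, by 0.4 kcal/mol: the two values count as about the same; both barriers are in electronic energy in the gas phase. The list closes with one further name: set against B3LYP-D3(BJ)/def2-SVP, ωB97M-V/def2-TZVP//B3LYP-D3(BJ)/def2-SVP moves the barrier, counted from the reactant at its lowest located minimum, by 0.7 kcal/mol: the two values count as about the same; both barriers are in electronic energy in the gas phase.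

Now we write the barriers themselves side by side, with the geometry's own level at the head of the row: keeping the structures of the saddle point and of the minima on both sides as B3LYP-D3(BJ)/def2-SVP gave them, the barrier in electronic energy above the reactant at its lowest located minimum in the gas phase is 1.9 kcal/mol at B3LYP-D3(BJ)/def2-SVP, 2.7 kcal/mol at B3LYP/def2-SVP, 2.1 kcal/mol at M06-2X/6-311+G(d,p), 1.5 kcal/mol at PBE0-D3(BJ)/def2-TZVP and 2.6 kcal/mol at ωB97M-V/def2-TZVP.

That leaves the two ends of the step, taken in the same order of levels. The ring closure comes with a reaction energy of -59.1 kcal/mol between the reactant and the product, each at its lowest located minimum, in electronic energy at B3LYP-D3(BJ)/def2-SVP in the gas phase. Next on our list stands a reaction energy of -56.7 kcal/mol between the reactant and the product, each at its lowest located minimum, in electronic energy at B3LYP/def2-SVP//B3LYP-D3(BJ)/def2-SVP in the gas phase. The list continues with a reaction energy of -66.0 kcal/mol between the reactant and the product, each at its lowest located minimum, in electronic energy at M06-2X/6-311+G(d,p)//B3LYP-D3(BJ)/def2-SVP in the gas phase. Then comes a reaction energy of -64.7 kcal/mol between the reactant and the product, each at its lowest located minimum, in electronic energy at PBE0-D3(BJ)/def2-TZVP//B3LYP-D3(BJ)/def2-SVP in the gas phase. Our row closes with a reaction energy of -66.9 kcal/mol between the reactant and the product, each at its lowest located minimum, in electronic energy at ωB97M-V/def2-TZVP//B3LYP-D3(BJ)/def2-SVP in the gas phase.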